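`COC(=O)[C:5]#[N+:2][S-:3].CC[C:9]#[C:6]C(=O)OC`

Look at the two molecules and ask what sits on the atoms that are going to react. In the left-hand molecule, C5 carries an ester group and is triple-bonded to N2, and N2 carries S3, with a formal positive charge on N2 and a formal negative charge on S3. In the right-hand molecule, an alkyne, C9 carries an ethyl group and C6 carries an ester group. Here is the reaction as drawn: `COC(=O)[C:5]#[N+:2][S-:3].CC[C:9]#[C:6]C(=O)OC>>CC[c:9]1[c:5](C(=O)OC)[n:2][s:3][c:6]1C(=O)OC`.

What do you read off that drawing? Follow the labels. The left-hand molecule offers C5 and S3 as the two ends of its chain, and the alkyne offers C9 and C6. Which end meets which? C5-C9 is a new bond, and S3-C6 is the other new bond. The drawn product has a five-membered ring holding one nitrogen and one sulfur, with an ester group on each of two ring carbons and an ethyl group on a third.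

As drawn, from left to right, this step is a 1,3-dipolar cycloaddition of a nitrile sulfide to an alkyne.

Two questions are open now. How high is the barrier on the way to that ring? And how many correct numbers can one saddle point carry?

Before you quote anything, you need a convention. Here, the level is ωB97M-V/def2-TZVP//B3LYP-D3(BJ)/def2-SVP in the gas phase and the energies are given in electronic energy, unless something else is named; a barrier is counted from the separated molecules. For this step the calculation finds a barrier in electronic energy above the separated molecules at ωB97M-V/def2-TZVP//B3LYP-D3(BJ)/def2-SVP in the gas phase that comes to 9.3 kcal/mol.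

Is that the whole answer? Let us hold the geometries still and change only the method that prices them. Keeping the structures of the saddle point and of the minima on both sides as B3LYP-D3(BJ)/def2-SVP gave them, the barrier in electronic energy above the separated molecules in the gas phase is 5.4 kcal/mol at B3LYP-D3(BJ)/def2-SVP, 10.8 kcal/mol at M06-2X/def2-TZVP, 5.3 kcal/mol at PBE0-D3(BJ)/def2-SVP, 12.7 kcal/mol at ωB97X-D/def2-TZVP and 9.3 kcal/mol at ωB97M-V/def2-TZVP.

What happens when you measure each of these against the method that supplied the geometries? Taking the three comparisons in turn, going from B3LYP-D3(BJ)/def2-SVP to M06-2X/def2-TZVP//B3LYP-D3(BJ)/def2-SVP, in electronic energy in the gas phase, raises the barrier, counted from the separated molecules, by 5.4 kcal/mol. Next, going from B3LYP-D3(BJ)/def2-SVP to PBE0-D3(BJ)/def2-SVP//B3LYP-D3(BJ)/def2-SVP, in electronic energy in the gas phase, moves the barrier, counted from the separated molecules, by 0.0 kcal/mol, which counts as about the same. And going from B3LYP-D3(BJ)/def2-SVP to ωB97X-D/def2-TZVP//B3LYP-D3(BJ)/def2-SVP, in electronic energy in the gas phase, raises the barrier, counted from the separated molecules, by 7.4 kcal/mol. All of these belong to one and the same saddle point.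

Where does the step lead? The step shows a reaction energy in electronic energy between the minima at the two ends of the path at B3LYP-D3(BJ)/def2-SVP in the gas phase that comes to -82.5 kcal/mol. It also shows a reaction energy in electronic energy between the minima at the two ends of the path at ωB97M-V/def2-TZVP//B3LYP-D3(BJ)/def2-SVP in the gas phase that comes to -93.4 kcal/mol.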